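Let us put the step on the board: `CC(C)(C)C[C:3]#[CH:6].Cl[B:1](Cl)[Cl:7]>>CC(C)(C)C/[C:3](=[CH:6]/[Cl:7])[B:1](Cl)Cl`. C3-B1 has to form, C6-Cl7 has to form, and B1-Cl7 has to break. Between C3 and C6 the drawing goes from a triple bond on the left to a double bond on the right. Cl7 starts on boron and ends on C6, the carbon that carries the terminal hydrogen, while boron ends on C3 and keeps its two other chlorines. The step drawn here, read from left to right, is a haloboration of an alkyne, boron and the halogen adding to one side over four centres.

What do we mean when we speak of the barrier of this saddle point? Which kind of energy do we quote, and from which zero do we count? How far apart do those choices put the numbers?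

Let us fix our footing: unless something else is named, barriers are counted from the separated molecules and given in electronic energy, in the gas phase, at ωB97M-V/def2-TZVP//B3LYP-D3(BJ)/def2-SVP. On that footing the calculation gives a barrier of 17.4 kcal/mol in electronic energy above the separated molecules at ωB97M-V/def2-TZVP//B3LYP-D3(BJ)/def2-SVP in the gas phase.

Now we walk through the kinds of energy, one at a time, keeping the same zero. Zero-point energy comes in here, and with it we read a barrier of 17.9 kcal/mol in electronic energy with zero-point energy above the separated molecules at ωB97M-V/def2-TZVP//B3LYP-D3(BJ)/def2-SVP in the gas phase. Enthalpy is next, and the saddle point stands at a barrier of 17.6 kcal/mol in enthalpy above the separated molecules at ωB97M-V/def2-TZVP//B3LYP-D3(BJ)/def2-SVP in the gas phase. Then we pass to free energy, where the calculation places a barrier of 29.7 kcal/mol in free energy (harmonic, 1 atm) above the separated molecules at ωB97M-V/def2-TZVP//B3LYP-D3(BJ)/def2-SVP in the gas phase. The low modes can be handled in another way, and Grimme's treatment brings a barrier of 30.6 kcal/mol in free energy (low modes after Grimme, 1 atm) above the separated molecules at ωB97M-V/def2-TZVP//B3LYP-D3(BJ)/def2-SVP in the gas phase.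

One choice remains on our list. The standard state of a free energy for dissolved species is the fixed reference concentration at which each species is counted. The harmonic treatment on that footing shows a barrier of 27.8 kcal/mol in free energy (harmonic, 1 M) above the separated molecules at ωB97M-V/def2-TZVP//B3LYP-D3(BJ)/def2-SVP in the gas phase. With the low modes after Grimme we arrive at a barrier of 28.7 kcal/mol in free energy (low modes after Grimme, 1 M) above the separated molecules at ωB97M-V/def2-TZVP//B3LYP-D3(BJ)/def2-SVP in the gas phase.

Now the other question, the zero. The two partners can meet in a complex, and that minimum at the reactant end of the path is a starting point of its own. Counted from there, the calculation has a barrier of 22.1 kcal/mol in electronic energy above the complex of the two partners at ωB97M-V/def2-TZVP//B3LYP-D3(BJ)/def2-SVP in the gas phase. The same zero carries a barrier of 23.6 kcal/mol in free energy (low modes after Grimme, 1 M) above the complex of the two partners at ωB97M-V/def2-TZVP//B3LYP-D3(BJ)/def2-SVP in the gas phase.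

Where does the step lead? The path closes with a -12.4 kcal/mol reaction energy in electronic energy between the minima at the two ends of the path at B3LYP-D3(BJ)/def2-SVP in the gas phase. The step shows a -10.6 kcal/mol reaction energy in electronic energy between the minima at the two ends of the path at ωB97M-V/def2-TZVP//B3LYP-D3(BJ)/def2-SVP in the gas phase.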